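Which bonds have to be made and which broken, atom by atom, is read from the reaction as drawn: `CN(C)[c:9]1nc[cH:5][n:3][n:4]1.COC(=O)C[C:8]#[CH:2]>>COC(=O)C[c:8]1[c:9](N(C)C)nc[cH:5][cH:2]1.[N:3]#[N:4]`. The step drawn here, read from left to right, is a Diels-Alder reaction of a triazine or pyridazine with an alkyne in which dinitrogen leaves in the same kinetic step. From the saddle point the path followed at this level leads down to the aromatic ring and dinitrogen and passes the bicyclic adduct's geometry without stopping at a minimum.

Two new bonds stand on the product side, C9-C8 and C5-C2, and two bonds of the left side are gone, C9-N4 and N3-C5. The triazine on the left is a six-membered ring of three nitrogen and three carbon atoms, with N3 and N4 bonded to each other. Its remaining nitrogen carries no label and lies between C9 and an unlabelled ring carbon that bears a hydrogen. C9 is bonded to N4 and to the unlabelled nitrogen, and it bears a dimethylamino group. C5 is bonded to N3 and to the unlabelled ring carbon, and it bears a hydrogen. The alkyne partner is a methyl ester. Its triple bond lies between C8 and C2; C2 is the terminal carbon and bears a hydrogen, and C8 bears a methylene group that joins it to the carbonyl carbon of the ester. Of the two molecules on the right, one is a pyridine, whose six ring atoms run C8, C9, the unlabelled nitrogen, the unlabelled carbon, C5 and C2. C8-C2, the triple bond of the alkyne partner, is a ring bond of this pyridine. The other molecule is dinitrogen, and N4-N3, a ring bond of the triazine, is its triple bond.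

The geometries come from B3LYP-D3(BJ)/def2-SVP and stay the same at both levels; the comparison is of electronic energies in the gas phase; a reaction energy is the difference between the separate, relaxed molecules of the two sides. At B3LYP-D3(BJ)/def2-SVP this step's reaction energy is -91.3 kcal/mol; at ωB97M-V/def2-TZVP it is -95.4 kcal/mol; the shift is -4.1 kcal/mol. In this class, with 296 steps counted, the shift has its median at -1.8 kcal/mol; -2.9 kcal/mol to -1.0 kcal/mol holds eight of ten; this step is not among those counted; it lies under that span. For a further step of this class, take 1.8 kcal/mol off its reaction energy at B3LYP-D3(BJ)/def2-SVP to estimate the one at ωB97M-V/def2-TZVP; 1.1 kcal/mol is the margin, as far as that span reaches from the median; the margin is on the shift between the two levels alone, not on how accurate either level is; the margin, 1.1 kcal/mol, is more than half of the median's 1.8 kcal/mol: the rule tells which way the reaction energy shifts rather than by how much. For this step the rule yields -91.3 kcal/mol less 1.8 kcal/mol, that is -93.1 kcal/mol; the calculation at ωB97M-V/def2-TZVP has -95.4 kcal/mol, a gap of 2.3 kcal/mol, outside the margin; without the median shift the two values lie 4.1 kcal/mol apart.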